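`FC(F)(F)c1cccc(-[c:6]2[n:9][n:4][cH:3][n:7][n:2]2)c1.CO[C:1]#[CH:8]>>CO[C:1]1=[CH:8][C@:6]2(c3cccc(C(F)(F)F)c3)[N:9]=[N:4][C@H:3]1[N:7]=[N:2]2`

`FC(F)(F)c1cccc(-[c:6]2[n:9][n:4][cH:3][n:7][n:2]2)c1.C[C:1]#[CH:8]>>C[C:1]1=[CH:8][C@:6]2(c3cccc(C(F)(F)F)c3)[N:9]=[N:4][C@H:3]1[N:7]=[N:2]2`

The two reactions shown share their class: either one, taken from left to right as drawn, is a Diels-Alder reaction of an azine with an alkyne.

Both members share the azine on the left-hand side: a six-membered ring of C6, N9, N4, C3, N7 and N2, with an aryl ring bearing a trifluoromethyl group on C6 and hydrogen on C3. Its partner on the left-hand side is a terminal alkyne, with a triple bond between C1 and C8 and hydrogen on C8. The right-hand side of each member is one bicyclic molecule, in which C6 and C3 are the bridgeheads, linked by three bridges: N9-N4, N2-N7 and C8-C1. Two bonds are new on the right-hand side, C6-C8 and C3-C1. No bond is gone. The other changes are changes of bond order: C8-C1 goes from a triple to a double bond, N2-N7 and N9-N4 rise to double bonds, and C6-N2, C6-N9, N7-C3 and N4-C3 drop to single bonds. The one group changed is the substituent on C1: a methoxy group, bound through its oxygen, in the methoxy member, and a methyl group, bound through its carbon, in the methyl member. On the left-hand side this group sits on C1 as an end of the triple bond; on the right-hand side it sits on C1 as an end of the double bond to C8, with C3 as the new neighbour. On both sides it stands directly on an atom whose bonds change.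

Lower means more negative or less positive, and a lower member is named only where the two differ by more than 1.0 kcal/mol; the level B3LYP-D3(BJ)/def2-SVP and the gas phase are common to the four reaction energies; both reaction energies are defined alike: the difference between the separate, relaxed molecules of the two sides, with the left-hand side subtracted; the four numbers rest on the structures optimised at B3LYP-D3(BJ)/def2-SVP, on which the harmonic frequencies are computed at the same level; a molecule's zero-point-corrected energy takes in, beside the electronic energy, the energy that its harmonic vibrations keep at absolute zero. For the reaction energy in electronic energy the calculation returns -43.9 kcal/mol for the methoxy member and -35.1 kcal/mol for the methyl member, so that the methoxy member lies 8.8 kcal/mol lower. In the zero-point-corrected energy the methoxy member shows a reaction energy of -40.8 kcal/mol, the methyl member one of -31.9 kcal/mol; the difference comes to 8.9 kcal/mol, and the lower value belongs to the methoxy member. Run the methyl member's reaction forwards and the methoxy member's backwards, on paper: the energy of that exchange is the methyl member's reaction energy less the methoxy member's. Between electronic energy and the zero-point-corrected energy the shifts in reaction energy are +3.1 kcal/mol for the methoxy member, +3.2 kcal/mol for the methyl member; with its sign, the difference is +8.8 kcal/mol before and +8.9 kcal/mol after the change, 0.1 kcal/mol apart. For this class the count runs over 100 pairs, which draw on 84 reactions: signs aside, the median is 3.5 kcal/mol for a reaction energy's shift and 0.3 kcal/mol for a difference's change, and 0.5 kcal/mol bounds the change in eight pairs out of ten; of 82 pairs with a lower member in electronic energy, that member is still the lower in the zero-point-corrected energy in 75, the other one in none, and the call is too close in 7; this pair was itself counted for the class. Given a further pair from this class, no correction is applied: the difference in electronic energy is taken over in the zero-point-corrected energy, and eight times out of ten that misses by 0.5 kcal/mol or less; of the 82 ranked pairs the ranking survives in 75; for a single reaction energy the median shift is 3.5 kcal/mol: at least twice a difference's 0.3 kcal/mol; the counts compare one setting with the other and give no verdict on the harmonic treatment. In this pair the difference changes by 0.1 kcal/mol, within the rule's 0.5 kcal/mol; and the methoxy member keeps the lower reaction energy from electronic energy to the zero-point-corrected energy.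

How often such an estimate holds was counted on some computed cases of the class; for further cases it may hold less often.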